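What sits on and next to the reacting atoms? The labelled reaction shows it: `CNC(=O)[C@@H]1C[C@H:5]2[CH:2]=[N:3][C@:9]1(C)[N:4]=[N:1]2>>CNC(=O)[C@@H]1C[CH:5]=[CH:2][N:3]=[C:9]1C.[N:1]#[N:4]`. C9 carries a methyl group and is bonded to the ring carbon that bears the methylamide group. C5 carries one hydrogen and is bonded to a methylene carbon, and that methylene carbon is bonded in turn to the amide-bearing carbon. C2 also carries one hydrogen, while N3, N4 and N1 carry no substituent at all.

What skeleton do these atoms make? C5 and C9 are the two bridgeheads of a bicyclic structure, and three bridges of two atoms each join them. In one bridge, N3 is bonded to C9, C2 is bonded to C5, and C2 and N3 share a double bond. In the second, N4 is bonded to C9, N1 is bonded to C5, and N4 and N1 share a double bond. The third bridge is the saturated pair, the amide-bearing carbon on C9 and the methylene carbon on C5. Each ring of the reactant as drawn has six atoms.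

Which bonds must change to reach the products? The bridge of two nitrogens leaves as `[N:1]#[N:4]`, so C9-N4 breaks and N1-C5 breaks. Each bridgehead then has a bond to spare: C9-N3 rises to a double bond and C5-C2 rises to a double bond, while C2-N3 drops to a single bond.

What remains of the skeleton? The product `CNC(=O)[C@@H]1C[CH:5]=[CH:2][N:3]=[C:9]1C` has a single ring of six atoms, in which a carbon-carbon double bond and a carbon-nitrogen double bond are separated by one single bond. The methyl group stays on C9, the methylamide group stays on its carbon, and no bond to either group changes.

How high is the saddle point between these two ends?

No structure was relaxed in a solvent: each number there rests on single points at the gas-phase geometries and is set against the gas phase; energies are electronic, at B3LYP-D3(BJ)/def2-SVP, the barrier counted from the minimum at the reactant end of the path; 0.5 kcal/mol or less counts as about the same. For this loss of nitrogen the calculation finds a barrier of 8.4 kcal/mol in the gas phase.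

The conductor-like model raises the barrier by 1.3 kcal/mol in acetonitrile and raises it by 0.7 kcal/mol in toluene. SMD raises the barrier by 1.7 kcal/mol in acetonitrile and raises it by 0.8 kcal/mol in toluene. For each solvent the two continuum models, the conductor-like one and SMD, give barriers within 0.5 kcal/mol of each other.

By charge is meant the IAO charge. The labelled atoms are the bridgehead carbons C5 and C9 and the bridge atoms C2, N3, N4 and N1; at them C9-N4 breaks, N1-C5 breaks, C9-N3 rises to a double bond, C5-C2 rises to a double bond, C2-N3 drops to a single bond and N4-N1 rises to a triple bond. At the transition state the labelled atoms bear about as much charge, signs aside, as at the reactant end of the path. In every 100 steps computed alike whose labelled atoms bear about as much charge, signs aside, at the transition state, acetonitrile in the conductor-like model lowers the barrier in 48, raises it in 17 and leaves it about the same in 35: this step belongs to the 17 with the higher barrier; in SMD acetonitrile raises this step's barrier.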